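`N[C:7](O)=[O:5].C/[CH:6]=[CH:2]\N`

Two new bonds have to be made: C6-C7 forms and C2-O5 forms. The partners are `N[C:7](O)=[O:5]`, whose carbonyl carbon C7 carries an amino group and a hydroxyl group beside the doubly bonded O5, and `C/[CH:6]=[CH:2]\N`, in which C6 bears a methyl group and C2 an amino group. As drawn, C2-C6 drops to a single bond and C7-O5 drops to a single bond, so the two double bonds are used up and the product `C[C@H:6]1[C@@:7](N)(O)[O:5][C@H:2]1N` holds a ring made of C6, C7, O5 and C2. At the saddle point the reacting atoms form a ring of four atoms. The whole change is written as `N[C:7](O)=[O:5].C/[CH:6]=[CH:2]\N>>C[C@H:6]1[C@@:7](N)(O)[O:5][C@H:2]1N`.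

How high does this saddle point lie above the two reactants, and how far does the answer differ from one level to another? The saddle point and the minima on both sides were optimised once, and every other level is a single point on those structures. The convention comes next: the level is B3LYP-D3(BJ)/def2-SVP in the gas phase and the energies are given in electronic energy, unless something else is named; a barrier is counted from the separated molecules. For the geometry's own level the calculation gives a barrier in electronic energy above the separated molecules at B3LYP-D3(BJ)/def2-SVP in the gas phase that comes to 41.7 kcal/mol. What does the single point with the same basis set yield? It yields a barrier in electronic energy above the separated molecules at B3LYP/def2-SVP//B3LYP-D3(BJ)/def2-SVP in the gas phase that comes to 47.8 kcal/mol. Set against the geometry's own level, in electronic energy in the gas phase, the change from B3LYP-D3(BJ)/def2-SVP to B3LYP/def2-SVP//B3LYP-D3(BJ)/def2-SVP raises the barrier, counted from the separated molecules, by 6.2 kcal/mol. What comes out of the remaining single point? The result is a barrier in electronic energy above the separated molecules at ωB97M-V/def2-TZVP//B3LYP-D3(BJ)/def2-SVP in the gas phase that comes to 40.0 kcal/mol. Against the same reference, in electronic energy in the gas phase, the change from B3LYP-D3(BJ)/def2-SVP to ωB97M-V/def2-TZVP//B3LYP-D3(BJ)/def2-SVP lowers the barrier, counted from the separated molecules, by 1.7 kcal/mol.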